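`CC[C:9]1=[CH:3][S:5][C:8](C)(C)[CH:6]=[CH:7]1>>CC/[C:9]([CH:3]=[S:5])=[CH:7]/[CH:6]=[C:8](C)C`

`C[C:8]1(C)[CH:6]=[CH:7][C:9](c2cc(F)cc(F)c2)=[CH:3][S:5]1>>C[C:8](C)=[CH:6]/[CH:7]=[C:9](/c1cc(F)cc(F)c1)[CH:3]=[S:5]`

Taken from left to right as drawn, each of the two reactions is a six-electron ring opening of a 2H-thiopyran, in which the bond from sulfur to the saturated ring carbon breaks, to an open-chain thiocarbonyl compound with a cis middle double bond.

Both the ethyl member and the 3,5-difluorophenyl member are built on one labelled skeleton of five carbon atoms and one sulfur atom. On the left-hand side of each reaction, this skeleton is a six-membered ring with two carbon-carbon double bonds. The ring runs from S5 through C3, C9, C7, C6 and C8, and C8 closes it back to S5. Its double bonds are C9-C3 and C6-C7, and C8 carries two methyl groups. On the right-hand side, the skeleton is an open chain with S5 at one end and C8 at the other. S5-C8 breaks. C9-C3 and C6-C7 each drop to a single bond, while S5-C3, C7-C9 and C8-C6 each rise to a double bond. The one group that is changed is the substituent on C9: an ethyl group in the ethyl member and a 3,5-difluorophenyl group in the 3,5-difluorophenyl member. It stands on C9 on both sides of each reaction. C9 is itself an atom whose bonds change, as C9-C3 and C7-C9 both end on it. Around the ring, C3 stands between C9 and S5, and C7 and C6 stand between C9 and C8.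

For both members the reaction energy is taken between the reactant and the product, each at its lowest located minimum, right-hand side less left-hand side; reaction energies are ranked with their signs, the more negative being the lower, and not ranked at 1.0 kcal/mol or less apart; the level B3LYP-D3(BJ)/def2-SVP and electronic energy are common to the four reaction energies; the four numbers rest on the structures optimised in the gas phase. The ethyl member has a reaction energy of 10.5 kcal/mol in the gas phase, the 3,5-difluorophenyl member one of 13.8 kcal/mol; the ethyl member's reaction energy is the lower of the two, by 3.3 kcal/mol. In a conductor-like polarizable continuum model of acetonitrile, 8.4 kcal/mol is computed as the reaction energy of the ethyl member, 11.2 kcal/mol as that of the 3,5-difluorophenyl member; the difference comes to 2.8 kcal/mol, and the lower value belongs to the ethyl member. The difference, the 3,5-difluorophenyl member's reaction energy less the ethyl member's, is itself a reaction energy: that of a formal exchange, the 3,5-difluorophenyl member's reaction run forwards and the ethyl member's run backwards. Putting the conductor-like model of acetonitrile in place of the gas phase shifts the ethyl member's reaction energy by -2.1 kcal/mol and the 3,5-difluorophenyl member's by -2.6 kcal/mol; the difference was +3.3 kcal/mol and becomes +2.8 kcal/mol: a change of 0.5 kcal/mol. In this class, where 222 pairs of 205 reactions are counted, 0.6 kcal/mol is the median size of a difference's change, 1.5 kcal/mol that of a reaction energy's shift; in eight pairs out of ten the change is 1.3 kcal/mol or less; for the 181 pairs that can be ranked in the gas phase, the ranking in the conductor-like model of acetonitrile is the same in 173, reversed in none and too close to call in 8; the pairs counted for the class include this pair. For a pair of the class that was not counted, estimate the difference in the conductor-like model of acetonitrile by the one in the gas phase; eight times out of ten the two lie within 1.3 kcal/mol; the ranking is kept in 173 of 181 ranked pairs; single reaction energies are shifted at least twice as much, 1.5 kcal/mol against 0.6 kcal/mol in the median; the accuracy of the continuum model is not what these counts test. This pair's own difference changes by 0.5 kcal/mol between the two settings, within the rule's 1.3 kcal/mol; the ranking is the same both times: the ethyl member lies lower in the gas phase and in the conductor-like model of acetonitrile.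

How often such an estimate holds was counted on some computed cases of the class; for further cases it may hold less often.

On the same geometries the more reliable ωB97M-V/def2-TZVP gives gas-phase reaction energies of +17.5 kcal/mol for the ethyl member and +19.8 kcal/mol for the 3,5-difluorophenyl member.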